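`CC[S@@:9]([CH2:7][CH:8]=[CH2:6])=[O:3]`

C6-O3 and C7-S9 are the two bonds at issue in `CC[S@@:9]([CH2:7][CH:8]=[CH2:6])=[O:3]>>CC[S:9][O:3][CH2:6][CH:8]=[CH2:7]`. The reactant is allyl ethyl sulfoxide. Its sulfur atom S9 is a stereocentre and carries the oxygen O3, an ethyl group and the allyl group, which is attached through the methylene carbon C7. C7 is joined to the methine carbon C8, and C8 is doubly bonded to the terminal methylene carbon C6. The allyl chain bears only hydrogen atoms. In the reaction, C6-O3 forms and C7-S9 breaks. S9-O3 drops to a single bond, C6-C8 drops to a single bond, and C8-C7 rises to a double bond. At the transition state, the reacting atoms form a ring of five atoms: S9, O3, C6, C8 and C7. The product is an allyl ethyl sulfenate ester, in which O3 links S9 to C6 and C7 has become the methylene end of the new double bond.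

Of this reaction's class 32 reactions are computed by us and summarised on a card (the numbers of one class's reactions, counted together); each is, as drawn, a [2,3]-sigmatropic rearrangement of an allylic sulfoxide or selenoxide (the Mislow-Evans type); these reactions all start from allyl methyl sulfoxide, an allyl methyl sulfoxide with a group on the middle carbon, an (E) group on the far end carbon or two methyl groups on the far end carbon of the allyl part, or a sulfoxide with an unsubstituted allyl group and a carbon group other than methyl on sulfur; their size: 6 to 11 non-hydrogen atoms in all. The setting: electronic energy, ωB97M-V/def2-TZVP//B3LYP-D3(BJ)/def2-SVP, the gas phase; a barrier is measured from the minimum at the reactant end of the path. Half of the card's barriers lie under 25.6 kcal/mol, half over it; the middle eight tenths reach from 23.8 kcal/mol to 28.6 kcal/mol. On its own members, one left out at a time, the card's estimate errs by 1.6 kcal/mol on the mean and stays within two kcal/mol for 75% of them. The other members' median gives this reaction 25.6 kcal/mol. The calculation on this reaction itself puts the barrier at 25.6 kcal/mol. The range of eight in ten of the card's barriers has this one inside it. Estimate and calculation agree to the tenth, where the card's mean error is 1.6 kcal/mol. At the saddle point, C6-O3 spans 2.02 Å to 2.12 Å over the card's middle eight tenths, is estimated at 2.07 Å and calculated at 2.07 Å; C7-S9 spans 2.42 Å to 2.54 Å over the card's middle eight tenths, is estimated at 2.49 Å and calculated at 2.46 Å.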